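`CO/[CH:2]=[CH:4]/[CH:9]=[CH:1]/C.N#C[CH:3]=[CH2:7]`

Six atoms make the ring at the transition state: C1, C9, C4, C2, C7 and C3. The transition state is exo. I place the atoms on the drawn structures. In `C/[CH:1]=[CH:9]/[CH:4]=[CH:2]/OC`, C1 carries the methyl group and C2 carries the methoxy group. In `[CH2:7]=[CH:3]C#N`, C3 carries the cyano group and C7 is the methylene end. Two bonds form: C1-C3 and C2-C7. C9-C4 rises to a double bond. C1-C9, C4-C2 and C3-C7 each drop to a single bond. The product is `CO[C@H]1C=C[C@@H](C)[C@H](C#N)C1`.

The step drawn here, read from left to right, is a Diels-Alder reaction.

Now the geometries. The saddle point and the minima on both sides were optimised at B3LYP-D3(BJ)/def2-SVP. Every other level here is a single point on those geometries. What does each level give for the barrier? What does each give for the reaction energy? How far does each barrier stand from the one at the geometry's own level? I take these in turn.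

Unless something else is named, an energy here is an electronic energy at B3LYP-D3(BJ)/def2-SVP in the gas phase, and a barrier is counted from the separated molecules. How high is the saddle point to begin with? The calculation finds a barrier in electronic energy above the separated molecules at B3LYP-D3(BJ)/def2-SVP in the gas phase that comes to 13.4 kcal/mol. And the two sides of the step? I note a reaction energy of -39.2 kcal/mol in electronic energy between the separate, relaxed molecules of the two sides at B3LYP-D3(BJ)/def2-SVP in the gas phase.

Next I keep the functional and swap the basis set. What does B3LYP-D3(BJ)/6-31G(d) give? I write down a barrier in electronic energy above the separated molecules at B3LYP-D3(BJ)/6-31G(d)//B3LYP-D3(BJ)/def2-SVP in the gas phase that comes to 12.8 kcal/mol. The two sides of the step now stand apart by a reaction energy of -39.7 kcal/mol in electronic energy between the separate, relaxed molecules of the two sides at B3LYP-D3(BJ)/6-31G(d)//B3LYP-D3(BJ)/def2-SVP in the gas phase. How far is that barrier from my starting one? In electronic energy in the gas phase, the change from B3LYP-D3(BJ)/def2-SVP to B3LYP-D3(BJ)/6-31G(d)//B3LYP-D3(BJ)/def2-SVP moves the barrier, counted from the separated molecules, by 0.6 kcal/mol, which counts as about the same.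

I stay with this basis set and turn to the next functional. What comes out there? On those same geometries I get a barrier in electronic energy above the separated molecules at B3LYP/6-31G(d)//B3LYP-D3(BJ)/def2-SVP in the gas phase that comes to 22.9 kcal/mol. For the two sides I note a reaction energy of -31.0 kcal/mol in electronic energy between the separate, relaxed molecules of the two sides at B3LYP/6-31G(d)//B3LYP-D3(BJ)/def2-SVP in the gas phase. And the shift? In electronic energy in the gas phase, the change from B3LYP-D3(BJ)/def2-SVP to B3LYP/6-31G(d)//B3LYP-D3(BJ)/def2-SVP raises the barrier, counted from the separated molecules, by 9.5 kcal/mol.

One functional remains. I go back to the basis set of the geometry's own level. What does this one give? I write down a barrier in electronic energy above the separated molecules at ωB97X-D/def2-SVP//B3LYP-D3(BJ)/def2-SVP in the gas phase that comes to 17.1 kcal/mol. The two sides of the step come with a reaction energy of -46.9 kcal/mol in electronic energy between the separate, relaxed molecules of the two sides at ωB97X-D/def2-SVP//B3LYP-D3(BJ)/def2-SVP in the gas phase. Last, the shift for this barrier. In electronic energy in the gas phase, the change from B3LYP-D3(BJ)/def2-SVP to ωB97X-D/def2-SVP//B3LYP-D3(BJ)/def2-SVP raises the barrier, counted from the separated molecules, by 3.7 kcal/mol.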